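We begin with what the forecaster could see: the structures, the bonds that change, the level and the medium. No number of the calculation reached it. Let us put the same drawing on the board: `COC(=O)c1ccc([CH:7]2[CH:1]=[CH:2][CH:9]=[CH:4]2)cc1>>COC(=O)c1ccc([C:7]2=[CH:1][CH:2]=[CH:9][CH2:4]2)cc1`.

Read it slowly. The reactant carries a five-membered carbon ring and a benzene ring with an ester group para to the point of attachment. H7 sits on C7, the only saturated ring carbon, and C7 also bears the aryl group. C7 is bonded to C1 and to C4, and a diene runs from C1 through C2 and C9 to C4. On the right of the arrow, the former H7 sits on C4 and the aryl group stays on C7. As drawn, from left to right, this step is a [1,5]-sigmatropic hydrogen shift. H7-C7 breaks and H7-C4 forms. C7-C1 and C2-C9 rise to double bonds, while C1-C2 and C9-C4 drop to single bonds.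

The forecaster reasoned that the ring holds the two ends of the move close together. It judged the cyclic transition state to be geometrically comfortable. It reasoned that the aryl group on C7 should loosen the bond to H7 and trim the barrier slightly. From these two thoughts it guessed a height for the barrier. It pictured H7 bridging C7 and C4 with both partial bonds stretched. The forecaster concluded that this transition state should be central.

Now we turn to the calculation, and to the shape of the path. The path has a single stage. The saddle point on it carries a single imaginary frequency of 1172i cm-1.

We take the bond that breaks and start from H7-C7 measuring 1.11 Å at the reactant end of the path. The computed saddle point has H7-C7 measuring 1.29 Å at the transition state. The forecast of 1.40 Å for H7-C7 turned out 0.11 Å too long.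

Next comes the bond that forms, which ends as H7-C4 measuring 1.11 Å at the product end of the path. The optimised saddle has H7-C4 measuring 1.34 Å at the transition state. The forecast of 1.46 Å for H7-C4 turned out 0.12 Å too long.

Now the height of the climb, and with it our convention: here the level is B3LYP-D3(BJ)/def2-TZVP//B3LYP-D3(BJ)/def2-SVP in the gas phase, energies are told in free energy (low modes after Grimme, 1 atm) and a barrier is measured from the minimum at the reactant end of the path, save where something else is named. On the geometries optimised at B3LYP-D3(BJ)/def2-SVP, the saddle point's and those of the minima on both sides, the barrier in free energy (low modes after Grimme, 1 atm) above the minimum at the reactant end of the path in the gas phase comes to 20.8 kcal/mol at B3LYP-D3(BJ)/def2-SVP, 23.5 kcal/mol at B3LYP-D3(BJ)/6-31G(d), 22.0 kcal/mol at ωB97M-V/def2-TZVP, 20.9 kcal/mol at ωB97X-D/def2-SVP and 22.0 kcal/mol at B3LYP-D3(BJ)/def2-TZVP. The blind forecast of 24.5 kcal/mol for the barrier in free energy (low modes after Grimme, 1 atm) above the minimum at the reactant end of the path at B3LYP-D3(BJ)/def2-TZVP//B3LYP-D3(BJ)/def2-SVP in the gas phase turned out 2.5 kcal/mol too high. The step as a whole comes with a -7.2 kcal/mol reaction energy at B3LYP-D3(BJ)/def2-TZVP//B3LYP-D3(BJ)/def2-SVP in the gas phase, in free energy (low modes after Grimme, 1 atm), between the minima at the two ends of the path.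

For the bonds and charges we need one more convention: charges are IAO charges and bond orders are Wiberg bond orders in the IAO basis, at B3LYP-D3(BJ)/def2-SVP. The two bonds to H7 show a bond order of 0.46 for H7-C7 at the transition state and a bond order of 0.40 for H7-C4.

C7-C1 and C2-C9 are the pair that rise to double bonds. Between the drawn ends, the saddle point has a bond order of 1.29 for C7-C1 and a bond order of 1.41 for C2-C9. C1-C2 and C9-C4 are the pair that drop to single bonds. Here the saddle point has a bond order of 1.50 for C1-C2 and a bond order of 1.41 for C9-C4.

The charges go on the board in pairs. We write H7 with a charge of 0.15 e at the reactant end of the path and H7 with a charge of 0.26 e at the transition state. Beside that pair we write C7 with a charge of -0.11 e at the reactant end of the path and C7 with a charge of -0.06 e at the transition state. A third pair completes the line: C4 with a charge of -0.15 e at the reactant end of the path and C4 with a charge of -0.19 e at the transition state.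

Then the motion itself. H7-C4 makes up 59% of the stretching of the two forming and breaking bonds in the imaginary mode, and H7-C7 makes up 41% of the stretching of the two forming and breaking bonds in the imaginary mode.

How far have the two bonds to H7 come? H7-C7 stands at 49% of its change in bond order at the transition state, and H7-C4 stands at 43% of its change in bond order. On average the two forming and breaking bonds stand at 46% of their change in bond order. The blind forecast that the transition state would be central holds: the transition state is central.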